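`[H]/[N:2]=[CH:9]\OC.C[CH2:8][OH:3]`

The bonds to make and break run between C8, N2, O3 and C9, as you can read from this reaction: `[H]/[N:2]=[CH:9]\OC.C[CH2:8][OH:3]>>CO[CH:9]([NH:2][CH2:8]C)[OH:3]`. A carbon-nitrogen bond forms, a carbon-oxygen bond forms, a carbon-oxygen bond breaks and a carbon-nitrogen double bond becomes a single bond: this pattern the step shares with the other members of its class, steps that start from two molecules, all from a public data set, all recomputed alike. For the class it counts which bonds change and which of them share an atom, nothing else in the molecules; no member has more than 10 non-hydrogen atoms. What are the two molecules in front of you? One is methyl formimidate: N2 carries one hydrogen and a double bond to C9, and C9 carries one hydrogen and a methoxy group. The other is ethanol, in which C8 is the methylene carbon, bonded to a methyl group, to two hydrogens and to O3, the hydroxyl oxygen. Do you see a ring in either molecule as drawn? You see open chains on both sides of the arrow. What has to happen to the ethanol? Its C8-O3 breaks, and this parts the ethyl group from the hydroxyl group. Where do those two groups end up? On the nitrogen and on the carbon of the other molecule: C8-N2 forms, and O3-C9 forms. C9-N2 drops to a single bond. Which atoms take part at the saddle point? C8, N2, C9 and O3 form a ring of four atoms there. What is new in the product? N2 now bears an ethyl group, and C9 bears N2, the hydroxyl group, the methoxy group and one hydrogen. Geometries from B3LYP-D3(BJ)/def2-SVP; on them electronic energies in the gas phase, barriers from the separated molecules. At M06-2X/def2-TZVP this step's barrier is 82.6 kcal/mol, at ωB97M-V/def2-TZVP 78.7 kcal/mol: a move by -3.9 kcal/mol. For that change the class's median is -2.6 kcal/mol over 70 steps computed alike; eight of ten lie between -3.7 kcal/mol and -1.7 kcal/mol; this step lies under the lower end of that span. For a next step of this class computed alike, add the class's median to its barrier at M06-2X/def2-TZVP and allow 1.1 kcal/mol either way for the barrier at ωB97M-V/def2-TZVP: eight of ten or more of the counted steps lay inside. With nothing added this step's barriers at M06-2X/def2-TZVP and at ωB97M-V/def2-TZVP lie 3.9 kcal/mol apart; the sum with the median, 80.0 kcal/mol, is 1.3 kcal/mol off, outside the allowance. This step is itself among the 70 steps counted.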